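Two bonds have to be made on the way across `COB(OC)/[CH:5]=[CH:6]/[CH:4]=[CH2:7].N#C[C:1]#[CH:3]>>COB(OC)[C@@H:5]1[CH:6]=[CH:4][CH2:7][C:1](C#N)=[CH:3]1`: C7-C1 and C5-C3. No bond has to break outright, and what changes besides is the pattern of multiple bonds. C6-C5 drops to a single bond, C7-C4 drops to a single bond, and C4-C6 rises to a double bond. C1-C3 is a triple bond on the left and a double bond on the right. The boron group with its two methoxy groups stays on C5, the cyano group stays on C1, and the product carries a new six-membered ring with a stereocentre at C5. As drawn, from left to right, this step is a Diels-Alder reaction with an alkyne as the dienophile.

When I read a barrier in a paper, I want to know which level it belongs to. Here the saddle point and the minima on both sides were optimised at B3LYP-D3(BJ)/def2-SVP, and every other level is a single point on those structures. At the saddle point the reacting atoms form a ring of six atoms. How high is the climb at each level? And how far does each value stand from the value at the level that produced the structures? Unless something else is named, barriers are counted from the separated molecules and given in electronic energy, in the gas phase, at B3LYP-D3(BJ)/def2-SVP.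

I start with the level that produced the structures, where the calculation gives a barrier of 14.4 kcal/mol at B3LYP-D3(BJ)/def2-SVP in the gas phase, in electronic energy, above the separated molecules. Then come the single points, one functional at a time, with the basis sets of each side by side. The opening single point puts the step at a barrier of 16.4 kcal/mol at M06-2X/6-31G(d)//B3LYP-D3(BJ)/def2-SVP in the gas phase, in electronic energy, above the separated molecules. With the same functional on another basis set, the calculation arrives at a barrier of 18.1 kcal/mol at M06-2X/6-311+G(d,p)//B3LYP-D3(BJ)/def2-SVP in the gas phase, in electronic energy, above the separated molecules. The next functional starts with a barrier of 18.1 kcal/mol at ωB97X-D/def2-SVP//B3LYP-D3(BJ)/def2-SVP in the gas phase, in electronic energy, above the separated molecules. Its second basis set gives a barrier of 19.9 kcal/mol at ωB97X-D/6-311+G(d,p)//B3LYP-D3(BJ)/def2-SVP in the gas phase, in electronic energy, above the separated molecules. The closing single point comes to a barrier of 14.1 kcal/mol at PBE0-D3(BJ)/def2-TZVP//B3LYP-D3(BJ)/def2-SVP in the gas phase, in electronic energy, above the separated molecules.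

Where does the product land? The level that produced the structures gives a reaction energy of -65.1 kcal/mol at B3LYP-D3(BJ)/def2-SVP in the gas phase, in electronic energy, between the separate, relaxed molecules of the two sides. The opening single point comes to a reaction energy of -68.1 kcal/mol at M06-2X/6-31G(d)//B3LYP-D3(BJ)/def2-SVP in the gas phase, in electronic energy, between the separate, relaxed molecules of the two sides. Its companion on the other basis set comes to a reaction energy of -63.7 kcal/mol at M06-2X/6-311+G(d,p)//B3LYP-D3(BJ)/def2-SVP in the gas phase, in electronic energy, between the separate, relaxed molecules of the two sides. The next functional starts with a reaction energy of -72.8 kcal/mol at ωB97X-D/def2-SVP//B3LYP-D3(BJ)/def2-SVP in the gas phase, in electronic energy, between the separate, relaxed molecules of the two sides. Its second basis set gives a reaction energy of -66.8 kcal/mol at ωB97X-D/6-311+G(d,p)//B3LYP-D3(BJ)/def2-SVP in the gas phase, in electronic energy, between the separate, relaxed molecules of the two sides. The closing single point stands at a reaction energy of -70.0 kcal/mol at PBE0-D3(BJ)/def2-TZVP//B3LYP-D3(BJ)/def2-SVP in the gas phase, in electronic energy, between the separate, relaxed molecules of the two sides.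

Back to the barriers, for the second question, taking the levels in the order used above. For the opening single point, set against B3LYP-D3(BJ)/def2-SVP, M06-2X/6-31G(d)//B3LYP-D3(BJ)/def2-SVP raises the barrier, counted from the separated molecules, by 2.0 kcal/mol; both barriers are in electronic energy in the gas phase. For its companion, set against B3LYP-D3(BJ)/def2-SVP, M06-2X/6-311+G(d,p)//B3LYP-D3(BJ)/def2-SVP raises the barrier, counted from the separated molecules, by 3.7 kcal/mol; both barriers are in electronic energy in the gas phase. With the next functional, set against B3LYP-D3(BJ)/def2-SVP, ωB97X-D/def2-SVP//B3LYP-D3(BJ)/def2-SVP raises the barrier, counted from the separated molecules, by 3.7 kcal/mol; both barriers are in electronic energy in the gas phase. On its second basis set, set against B3LYP-D3(BJ)/def2-SVP, ωB97X-D/6-311+G(d,p)//B3LYP-D3(BJ)/def2-SVP raises the barrier, counted from the separated molecules, by 5.5 kcal/mol; both barriers are in electronic energy in the gas phase. Finally, set against B3LYP-D3(BJ)/def2-SVP, PBE0-D3(BJ)/def2-TZVP//B3LYP-D3(BJ)/def2-SVP moves the barrier, counted from the separated molecules, by 0.3 kcal/mol: the two values count as about the same; both barriers are in electronic energy in the gas phase.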